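Let us put the step on the board: `Brc1ccc([C:4](/[CH:6]=[CH:5]\[CH:3]=[CH2:2])=[CH:8]/[CH:7]=[CH2:11])cc1>>Brc1ccc([C:4]2=[CH:6]/[CH:5]=[CH:3]\[CH2:2][CH2:11]/[CH:7]=[CH:8]\2)cc1`. Every atom of the chain is carbon, and the two atoms that meet, C2 and C11, are bare methylene ends with no group on them. The one substituent on the chain is a para-bromophenyl group on C4, and C4 stands three bonds from C11 and four bonds from C2. One bond forms, C2-C11, and the product holds an eight-membered carbon ring. C2-C3, C5-C6, C4-C8 and C7-C11 each drop to a single bond, while C3-C5, C6-C4 and C8-C7 each rise to a double bond. As drawn, from left to right, this step is an 8 pi electrocyclic ring closure of an octatetraene. The overall barrier would be counted from the lowest conformer of the tetraene; the reactant end of the computed path is a coiled form of the chain that lies above that conformer, so a height counted from that end is smaller and is not the overall barrier of the reaction.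

So what do we want to know? How close have C2 and C11 come at the saddle point, how far has each bond travelled, and does the off-centre aryl group show in the charges at the two ends of the chain?

The optimised structure has C2-C11 at 2.35 Å at the transition state, to be set beside C2-C11 at 1.53 Å at the product end of the path. To keep our terms plain, the bond orders are of Wiberg's kind, in the IAO basis and the charges are IAO charges, at B3LYP-D3(BJ)/def2-SVP. The forming bond stands at a C2-C11 bond order of 0.30 at the transition state, and C2-C11 has made 28% of its change in bond order. The two bonds drawn double at the chain ends show a C2-C3 bond order of 1.55 and a C7-C11 bond order of 1.55. Three bonds drawn single show a C3-C5 bond order of 1.33, a C6-C4 bond order of 1.29 and a C8-C7 bond order of 1.34.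

For the two chain ends, we start from C2 with a charge of -0.26 e at the reactant end of the path and C11 with a charge of -0.27 e. The next pair is C2 with a charge of -0.24 e at the transition state and C11 with a charge of -0.24 e.

Where between reactant and product does this structure lie? The saddle point is early.

Now the height of the step. Here the level is ωB97M-V/def2-TZVP//B3LYP-D3(BJ)/def2-SVP in the gas phase, energies are told in free energy (low modes after Grimme, 1 atm) and a barrier is measured from the minimum at the reactant end of the path, save where something else is named. How does the height depend on the method? With the saddle point and the minima on both sides kept as optimised at B3LYP-D3(BJ)/def2-SVP, the barrier in free energy (low modes after Grimme, 1 atm) above the minimum at the reactant end of the path in the gas phase comes to 5.4 kcal/mol at B3LYP-D3(BJ)/def2-SVP, 4.8 kcal/mol at B3LYP-D3(BJ)/6-31G(d), 4.6 kcal/mol at PBE0-D3(BJ)/def2-TZVP, 9.4 kcal/mol at ωB97X-D/def2-TZVP and 9.9 kcal/mol at ωB97M-V/def2-TZVP.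

And where does the step end? The calculation gives a reaction energy of -21.3 kcal/mol at ωB97M-V/def2-TZVP//B3LYP-D3(BJ)/def2-SVP in the gas phase, in free energy (low modes after Grimme, 1 atm), between the minima at the two ends of the path.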